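Note to self on this step: `c1cc(C2(CC#CC[N:4](CCC)CCC)SCCCS2)ccc1.[CH3:3][Br:8]>>C(#CC[N+:4](CCC)(CCC)[CH3:3])CC1(c2ccccc2)SCCCS1.[Br-:8]`. N4-C3 has to form and C3-Br8 has to break, and both bonds sit on the methyl carbon C3. N4 carries two propyl groups and a chain with a carbon-carbon triple bond, and that chain bears a six-membered ring holding two sulfur atoms, with a phenyl group on the same ring carbon. No bond of that chain changes as drawn. In the product N4 has four carbon neighbours and a formal positive charge, and Br8 stands alone as bromide. The change drawn is a substitution of halide by a tertiary amine.

How high is the saddle point of this step? What kind of energy does that height belong to, and where does the count begin?

For these notes, values are gas-phase electronic energy, counted from the separate molecules, unless said otherwise. A neural network potential named OrbMol v2 supplied the energies and geometries. The step has a barrier of 21.3 kcal/mol above the isolated molecules, in electronic energy. The barrier rests on a single initial conformer.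

Next, the kind of energy. Free energy (298 K, 1 atm, Grimme's treatment of low modes) instead of electronic energy lifts the barrier counted from the separate molecules by 13.2 kcal/mol. The free-energy figure for the step is a barrier of 34.5 kcal/mol above the separate molecules, in free energy. The treatment of low modes after Grimme gives each vibration an entropy between that of a harmonic oscillator and that of a free rotor, closer to the rotor the softer the vibration, while zero-point energy and enthalpy stay harmonic.

Now the zero: does the height change when the count begins from the two partners lying together, and not apart? Counting from the partners' complex instead of the separate molecules adds 3.3 kcal/mol to the electronic barrier. Here the step has a barrier of 24.6 kcal/mol above the complex of both partners, in electronic energy. The last of the four numbers for this one saddle point is a barrier of 27.4 kcal/mol above the partners' complex, in free energy. The potential imitates ωB97M-V with def2-TZVPD.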